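Look first at what sits on the reacting atoms. In `C=CC[N+:9](=[CH2:1])[O-:4]` the carbon C1 is a bare methylene end, N9 carries an allyl group and a formal positive charge, and O4 carries the negative one. In `C[Se][CH:7]=[CH2:6]` C7 bears the methylselanyl group and C6 is the terminal methylene. The product `C=CC[N:9]1[CH2:1][C@H:7]([Se]C)[CH2:6][O:4]1` has a ring of five atoms as drawn. Which bonds must appear? C1-C7 forms and O4-C6 forms. C1-N9 drops to a single bond, and C7-C6 drops to a single bond.

How high would you place the climb from the drawings alone? The forecaster reasoned that the unsubstituted carbon end and the lone allyl group on nitrogen should make the three-atom partner reasonably reactive. It reasoned that the selenium lone pairs would raise the filled orbital of the alkene and close the frontier gap. The forecaster thought that the heavy substituent and the allyl chain could get in the way and push the barrier back up. For the reaction energy, the forecaster argued that two pi bonds would be traded for two sigma bonds, and it expected the ring and the lost delocalisation to take some of that back.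

Now you need a convention: energies are given in electronic energy at ωB97M-V/def2-TZVP//B3LYP-D3(BJ)/def2-SVP in the gas phase, unless something else is named, and a barrier is counted from the separated molecules. The saddle point, endo and with the reacting atoms in a ring of five atoms, stands at a barrier of 11.1 kcal/mol in electronic energy above the separated molecules at ωB97M-V/def2-TZVP//B3LYP-D3(BJ)/def2-SVP in the gas phase. The blind forecast of 14.0 kcal/mol for the barrier in electronic energy above the separated molecules at ωB97M-V/def2-TZVP//B3LYP-D3(BJ)/def2-SVP in the gas phase was 2.9 kcal/mol too high. On the energy of the whole step, the blind forecast of -28.0 kcal/mol for the reaction energy in electronic energy between the separate, relaxed molecules of the two sides at ωB97M-V/def2-TZVP//B3LYP-D3(BJ)/def2-SVP in the gas phase was 6.0 kcal/mol too high.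

Is that one number the barrier? It is one of several. Take the kind of energy in turn: going from electronic energy to electronic energy with zero-point energy at B3LYP-D3(BJ)/def2-SVP in the gas phase raises the barrier, counted from the separated molecules, by 1.5 kcal/mol. Next, going from electronic energy to enthalpy at B3LYP-D3(BJ)/def2-SVP in the gas phase moves the barrier, counted from the separated molecules, by 1.0 kcal/mol, which counts as about the same. The free energy of activation is the free energy of the saddle point minus that of the starting molecules, with the thermal and entropic terms counted at a chosen temperature and standard state. With it, the calculation arrives at a barrier of 25.5 kcal/mol in free energy (harmonic, 1 atm) above the separated molecules at ωB97M-V/def2-TZVP//B3LYP-D3(BJ)/def2-SVP in the gas phase. Treat the low modes differently and you have a barrier of 26.2 kcal/mol in free energy (low modes after Grimme, 1 atm) above the separated molecules at ωB97M-V/def2-TZVP//B3LYP-D3(BJ)/def2-SVP in the gas phase. Change the standard state as well and you have a barrier of 24.3 kcal/mol in free energy (low modes after Grimme, 1 M) above the separated molecules at ωB97M-V/def2-TZVP//B3LYP-D3(BJ)/def2-SVP in the gas phase.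

What do other levels say on the same geometries? Side by side, keeping the structures of the saddle point and of the minima on both sides as B3LYP-D3(BJ)/def2-SVP gave them, the barrier in electronic energy above the separated molecules in the gas phase is 6.4 kcal/mol at B3LYP-D3(BJ)/def2-SVP, 13.8 kcal/mol at B3LYP/6-31G(d), 6.7 kcal/mol at M06-2X/6-31G(d), 13.5 kcal/mol at ωB97X-D/def2-TZVP and 11.1 kcal/mol at ωB97M-V/def2-TZVP.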